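In `CC(C)[c:4]1cc[c:8]([O:3][CH2:5][CH:9]=[CH2:11])[cH:6][cH:10]1>>CC(C)[C:4]1=[CH:10][C@@H:6]([CH2:11][CH:9]=[CH2:5])[C:8](=[O:3])C=C1`, the ring carbon C8 bears the oxygen O3, and O3 bears an allyl chain running through C5, C9 and C11. C6 is a ring carbon with one hydrogen next to C8, and an isopropyl group sits on C4, para to C8. As drawn, C6-C11 forms and O3-C5 breaks, so the allyl chain leaves the oxygen and attaches to C6 through its other end. C8-O3 rises to a double bond, C5-C9 rises to a double bond and C9-C11 drops to a single bond. In the ring, C6-C8 and C6-C10 each drop to a single bond, while C10-C4 rises to a double bond. The step drawn here, read from left to right, is a Claisen-type [3,3]-sigmatropic rearrangement of an allyl vinyl or allyl aryl ether, sulfide or amine. Six of the labelled atoms form a ring at the saddle point, in the boat shape.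

The forecaster reasoned that the isopropyl group would act only weakly on the step. The forecaster thought that the boat would put the terminal methylene in closer contact with the ring and the breaking ether linkage. It reasoned that the boat should lie above the chair form. The forecaster judged that the barrier should be that of the chair path of a simple allyl aryl ether plus this penalty. The forecaster expected an unfavourable reaction energy because the ring stabilization would be lost and the ether bond would be broken. The forecaster expected the gain of a carbon-oxygen double bond and a new carbon-carbon single bond to fall short of that loss, leaving the product slightly above the reactant.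

For the numbers, here the level is ωB97M-V/def2-TZVP//B3LYP-D3(BJ)/def2-SVP in the gas phase, energies are told in electronic energy and a barrier is measured from the reactant at its lowest located minimum, save where something else is named. The calculation finds a 45.2 kcal/mol barrier above the reactant at its lowest located minimum, in electronic energy at ωB97M-V/def2-TZVP//B3LYP-D3(BJ)/def2-SVP in the gas phase for the boat saddle point. As to the height of that saddle point, the blind forecast of 38.0 kcal/mol for the barrier in electronic energy above the reactant at its lowest located minimum at ωB97M-V/def2-TZVP//B3LYP-D3(BJ)/def2-SVP in the gas phase came out 7.2 kcal/mol too low.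

This bare electronic value is the start of a series of kinds of energy. Next comes a 43.5 kcal/mol barrier above the reactant at its lowest located minimum, in electronic energy with zero-point energy at ωB97M-V/def2-TZVP//B3LYP-D3(BJ)/def2-SVP in the gas phase. Then stands a 43.2 kcal/mol barrier above the reactant at its lowest located minimum, in enthalpy at ωB97M-V/def2-TZVP//B3LYP-D3(BJ)/def2-SVP in the gas phase. The free-energy values start from a 44.6 kcal/mol barrier above the reactant at its lowest located minimum, in free energy (harmonic, 1 atm) at ωB97M-V/def2-TZVP//B3LYP-D3(BJ)/def2-SVP in the gas phase. Beside it stands a 44.1 kcal/mol barrier above the reactant at its lowest located minimum, in free energy (low modes after Grimme, 1 atm) at ωB97M-V/def2-TZVP//B3LYP-D3(BJ)/def2-SVP in the gas phase. The standard state of a free energy for dissolved species is the reference concentration at which each species is counted. The two values on that footing are a 44.6 kcal/mol barrier above the reactant at its lowest located minimum, in free energy (harmonic, 1 M) at ωB97M-V/def2-TZVP//B3LYP-D3(BJ)/def2-SVP in the gas phase and a 44.1 kcal/mol barrier above the reactant at its lowest located minimum, in free energy (low modes after Grimme, 1 M) at ωB97M-V/def2-TZVP//B3LYP-D3(BJ)/def2-SVP in the gas phase.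

The level of theory is the next thing to vary, with the structures held as they are. Side by side, the barrier in electronic energy above the reactant at its lowest located minimum in the gas phase, always with the saddle point and the minima on both sides as optimised at B3LYP-D3(BJ)/def2-SVP, comes to 38.0 kcal/mol at B3LYP-D3(BJ)/def2-SVP, 39.8 kcal/mol at B3LYP/6-31G(d), 36.6 kcal/mol at B3LYP-D3(BJ)/6-31G(d), 43.3 kcal/mol at ωB97X-D/6-311+G(d,p) and 45.2 kcal/mol at ωB97M-V/def2-TZVP. Taken one at a time, in electronic energy in the gas phase, the change from B3LYP-D3(BJ)/def2-SVP to B3LYP/6-31G(d)//B3LYP-D3(BJ)/def2-SVP raises the barrier, counted from the reactant at its lowest located minimum, by 1.8 kcal/mol. Next, in electronic energy in the gas phase, the change from B3LYP-D3(BJ)/def2-SVP to B3LYP-D3(BJ)/6-31G(d)//B3LYP-D3(BJ)/def2-SVP lowers the barrier, counted from the reactant at its lowest located minimum, by 1.4 kcal/mol. Finally, in electronic energy in the gas phase, the change from B3LYP-D3(BJ)/def2-SVP to ωB97X-D/6-311+G(d,p)//B3LYP-D3(BJ)/def2-SVP raises the barrier, counted from the reactant at its lowest located minimum, by 5.3 kcal/mol.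

What remains is where the step leads. The step ends with a reaction energy of 8.3 kcal/mol between the reactant and the product, each at its lowest located minimum, in electronic energy at ωB97M-V/def2-TZVP//B3LYP-D3(BJ)/def2-SVP in the gas phase. The blind forecast of 4.0 kcal/mol for the reaction energy in electronic energy between the reactant and the product, each at its lowest located minimum at ωB97M-V/def2-TZVP//B3LYP-D3(BJ)/def2-SVP in the gas phase came out 4.3 kcal/mol too low. It also carries a reaction energy of 9.3 kcal/mol between the minima at the two ends of the path, in electronic energy at ωB97M-V/def2-TZVP//B3LYP-D3(BJ)/def2-SVP in the gas phase. Its counterpart is a reaction energy of 11.0 kcal/mol between the minima at the two ends of the path, in electronic energy at B3LYP-D3(BJ)/def2-SVP in the gas phase.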